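The starting molecule is `C=C[C@@H](N)C(N)=O`, with labels `C=[CH:8][C@@H:9](N)[C:6](=[O:4])[NH2:3]`. C9 is the central carbon. It carries an amino group, the vinyl group through C8, and the primary amide group through C6. In the amide, C6 is double-bonded to O4 and single-bonded to the nitrogen N3. The vinyl carbon C8 and the amide nitrogen N3 are thus both two bonds away from each other's anchor, joined through C9 and C6.

What has to happen to reach `N[CH:9]=[C:6]=[O:4]` and `C=[CH:8][NH2:3]`? The amide nitrogen changes its partner. N3-C8 forms, C9-C8 breaks and C6-N3 breaks. The bond C9-C6, drawn single in the reactant, rises to a double bond in the product that keeps O4, so this fragment has two double bonds meeting at C6. The other fragment is the vinyl group with N3 attached.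

Which atoms take part in the exchange at the saddle point? N3, C8, C9 and C6 form a ring of four reacting atoms there, and O4 stays outside that ring, attached to C6.

How high is the climb for such an exchange, and from where is it counted? The convention comes before any energy: barriers are counted from the minimum at the reactant end of the path; unless something else is named they are given in electronic energy, in the gas phase, at B3LYP-D3(BJ)/def2-SVP. The saddle point and the minima on both sides of it were optimised at B3LYP-D3(BJ)/def2-SVP, and every other level named below is a single point on those structures.

What does the step cost at the level of the geometries? The calculation finds a barrier in electronic energy above the minimum at the reactant end of the path at B3LYP-D3(BJ)/def2-SVP in the gas phase that comes to 94.9 kcal/mol. For the two ends of the path it gives a reaction energy of 41.0 kcal/mol in electronic energy between the minima at the two ends of the path at B3LYP-D3(BJ)/def2-SVP in the gas phase.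

What comes out at B3LYP/def2-SVP? Here the step has a barrier in electronic energy above the minimum at the reactant end of the path at B3LYP/def2-SVP//B3LYP-D3(BJ)/def2-SVP in the gas phase that comes to 95.8 kcal/mol, and a reaction energy of 39.4 kcal/mol in electronic energy between the minima at the two ends of the path at B3LYP/def2-SVP//B3LYP-D3(BJ)/def2-SVP in the gas phase. Set against the level of the geometries, in electronic energy in the gas phase, the change from B3LYP-D3(BJ)/def2-SVP to B3LYP/def2-SVP//B3LYP-D3(BJ)/def2-SVP moves the barrier, counted from the minimum at the reactant end of the path, by 0.9 kcal/mol, which counts as about the same.

What comes out at M06-2X/def2-TZVP? The single points yield a barrier in electronic energy above the minimum at the reactant end of the path at M06-2X/def2-TZVP//B3LYP-D3(BJ)/def2-SVP in the gas phase that comes to 96.6 kcal/mol. The products lie at a reaction energy of 44.1 kcal/mol in electronic energy between the minima at the two ends of the path at M06-2X/def2-TZVP//B3LYP-D3(BJ)/def2-SVP in the gas phase. As for the barrier's shift, in electronic energy in the gas phase, the change from B3LYP-D3(BJ)/def2-SVP to M06-2X/def2-TZVP//B3LYP-D3(BJ)/def2-SVP raises the barrier, counted from the minimum at the reactant end of the path, by 1.7 kcal/mol.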